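Let us start with what is drawn. The reactant `C/[C:9](=[CH:8]/[CH:3]=[CH2:6])[CH:5]=[CH2:7]` is a chain of three double bonds, and C9 of the middle one carries a methyl group. C9 bears the vinyl arm that ends at C7, C8 bears the vinyl arm that ends at C6, and both arms stand on the same side of C8-C9. The product `C[C:9]1=[CH:5][CH2:7][CH2:6][CH:3]=[CH:8]1` is a six-membered ring with the methyl group still on C9. C6-C7 forms. C3-C8 rises to a double bond and C9-C5 rises to a double bond. C6-C3 drops to a single bond, C8-C9 drops to a single bond and C5-C7 drops to a single bond.

What would one expect from this alone? The forecaster reasoned that the methyl group should have hardly any electronic effect on the barrier. It thought that the folding of the chain would add only a small cost over the unsubstituted triene. The forecaster assumed that the reactant would first have to twist away from its best conformer. For the reaction energy, the forecaster argued that a sigma bond replacing a pi bond should release energy, and it expected the lost conjugation and the two saturated ring carbons to take some of that back.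

Now we need a convention: the level is ωB97M-V/def2-TZVP//B3LYP-D3(BJ)/def2-SVP in the gas phase and the energies are given in electronic energy, unless something else is named; a barrier is counted from the reactant at its lowest located minimum. For this closure we write down a 31.0 kcal/mol barrier in electronic energy above the reactant at its lowest located minimum at ωB97M-V/def2-TZVP//B3LYP-D3(BJ)/def2-SVP in the gas phase. On the height of the saddle point, the blind forecast of 27.0 kcal/mol for the barrier in electronic energy above the reactant at its lowest located minimum at ωB97M-V/def2-TZVP//B3LYP-D3(BJ)/def2-SVP in the gas phase was 4.0 kcal/mol too low. The two sides of the equation are joined by a reaction energy in electronic energy between the separate, relaxed molecules of the two sides at ωB97M-V/def2-TZVP//B3LYP-D3(BJ)/def2-SVP in the gas phase that comes to -19.6 kcal/mol. The blind forecast of -15.0 kcal/mol for the reaction energy in electronic energy between the separate, relaxed molecules of the two sides at ωB97M-V/def2-TZVP//B3LYP-D3(BJ)/def2-SVP in the gas phase was 4.6 kcal/mol too high.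

Next we change the kind of energy, one at a time. With vibrations at rest included we have a 30.5 kcal/mol barrier in electronic energy with zero-point energy above the reactant at its lowest located minimum at ωB97M-V/def2-TZVP//B3LYP-D3(BJ)/def2-SVP in the gas phase. The thermal terms lead to a 30.0 kcal/mol barrier in enthalpy above the reactant at its lowest located minimum at ωB97M-V/def2-TZVP//B3LYP-D3(BJ)/def2-SVP in the gas phase. Then comes a 31.0 kcal/mol barrier in free energy (harmonic, 1 atm) above the reactant at its lowest located minimum at ωB97M-V/def2-TZVP//B3LYP-D3(BJ)/def2-SVP in the gas phase. The treatment after Grimme places each vibration's entropy between that of a harmonic oscillator and that of a free rotor, nearer the rotor the softer the vibration, while zero-point energy and enthalpy stay harmonic. With it we get a 31.2 kcal/mol barrier in free energy (low modes after Grimme, 1 atm) above the reactant at its lowest located minimum at ωB97M-V/def2-TZVP//B3LYP-D3(BJ)/def2-SVP in the gas phase. At the other standard state stands a 31.2 kcal/mol barrier in free energy (low modes after Grimme, 1 M) above the reactant at its lowest located minimum at ωB97M-V/def2-TZVP//B3LYP-D3(BJ)/def2-SVP in the gas phase.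

Now the same geometries at other levels: the barrier in electronic energy above the reactant at its lowest located minimum in the gas phase, always with the saddle point and the minima on both sides as optimised at B3LYP-D3(BJ)/def2-SVP, comes to 28.9 kcal/mol at B3LYP-D3(BJ)/def2-SVP, 30.3 kcal/mol at M06-2X/6-31G(d), 30.1 kcal/mol at ωB97X-D/def2-SVP, 31.3 kcal/mol at ωB97X-D/def2-TZVP and 31.0 kcal/mol at ωB97M-V/def2-TZVP. Against the geometry's own level, going from B3LYP-D3(BJ)/def2-SVP to ωB97X-D/def2-TZVP//B3LYP-D3(BJ)/def2-SVP, in electronic energy in the gas phase, raises the barrier, counted from the reactant at its lowest located minimum, by 2.4 kcal/mol.

The media come at the end. For the polar one, going from the gas phase to the SMD (solvation model based on density) continuum model of acetonitrile at B3LYP-D3(BJ)/def2-SVP, in electronic energy, moves the barrier, counted from the reactant at its lowest located minimum, by 0.4 kcal/mol, which counts as about the same. For the other, going from the gas phase to the SMD (solvation model based on density) continuum model of toluene at B3LYP-D3(BJ)/def2-SVP, in electronic energy, moves the barrier, counted from the reactant at its lowest located minimum, by 0.5 kcal/mol, which counts as about the same.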